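Take the structures as drawn and ask which groups sit at the carbons that react: `O=c1o[cH:3][cH:9][cH:1][cH:8]1.N#Cc1ccc([CH:5]=[CH2:6])cc1>>N#Cc1ccc([C@@H:5]2[C@@H:3]3OC(=O)[C@@H:8]([CH:1]=[CH:9]3)[CH2:6]2)cc1`. The step drawn here, read from left to right, is a Diels-Alder reaction of a 2-pyrone with an alkene.

Start with the pyrone. Its ring holds one oxygen, a carbonyl carbon and four carbons that each carry a hydrogen. Which of the four stand at the ends of the diene? C3 and C8. C3 is bonded directly to the ring oxygen, C8 is bonded to the carbonyl carbon, and the ester group of the ring links these two ends. Between them lie C9 and C1, which bear hydrogen and nothing else. As drawn, double bonds run along C9-C3 and C8-C1, and C1-C9 is the single bond between them.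

Now the alkene. What hangs on it? C5 carries one hydrogen and a benzene ring with a cyano group at the para position; C6 is a methylene end with two hydrogens.

Which bonds change? Two bonds form. C8-C6 forms between the methylene end and the carbon beside the carbonyl, and C3-C5 forms between the carbon beside the ring oxygen and the carbon that bears the benzene ring. C6-C5 drops to a single bond. C8-C1 and C9-C3 each drop to a single bond, and C1-C9 rises to a double bond.

What is new in the product? A six-membered carbon ring runs through C3, C9, C1, C8, C6 and C5, with C1-C9 as its one double bond, and the ester group spans C3 and C8 as a bridge across that ring. C3 now bears the ring oxygen and C5, C8 bears the carbonyl carbon and C6, and the benzene ring with its cyano group stands on C5 in the new ring.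

Counted from the separated molecules; in this class two molecules meet at the saddle point; all at B3LYP-D3(BJ)/def2-SVP in the gas phase, the geometries and harmonic frequencies too. Zero-point energy is what a molecule's vibrations keep at absolute zero; a barrier takes in its change from starting point to saddle point. 14.8 kcal/mol in electronic energy, 16.4 kcal/mol with zero-point energy: a correction of +1.6 kcal/mol. 34 reactions of the class are counted: their median correction is +1.5 kcal/mol, and four of five run from +1.3 kcal/mol to +1.7 kcal/mol. Among these reactions a correction of +1.5 kcal/mol brought the electronic barrier to the one with zero-point energy, within a margin of 0.2 kcal/mol, in at least four cases in five. Here: 14.8 kcal/mol plus 1.5 kcal/mol makes 16.3 kcal/mol, against 16.4 kcal/mol computed: 0.1 kcal/mol apart, inside the margin.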